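`Fc1cccc([N:6]=[N+:8]=[N-:2])c1.C[C:4](C)=[CH2:1]`

The bonds that change lie in a ring of five atoms: N6, N8 and N2 of the azide, C4 and C1 of the alkene. The azide is `Fc1cccc([N:6]=[N+:8]=[N-:2])c1`, in which N6 carries the fluorophenyl group, N8 is the central nitrogen with the formal positive charge, and N2 is the terminal nitrogen with the formal negative charge. The alkene is `C[C:4](C)=[CH2:1]`, in which C4 bears both methyl groups and C1 is the methylene end. The product is `C[C:4]1(C)[N:2]=[N:8][N:6](c2cccc(F)c2)[CH2:1]1`, a five-membered ring that holds all three nitrogen atoms and both alkene carbons.

Reading the drawn structures side by side gives the list of changes. N6-C1 forms, which links the aryl-bearing nitrogen to the methylene carbon. N2-C4 forms, which links the terminal nitrogen to the carbon with the two methyl groups. C1-C4 drops to a single bond, and N6-N8 drops to a single bond as well. The double bond between N2 and N8 is drawn double on both sides of the arrow, and nothing is said of it from the drawings alone.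

The drawings leave several matters open. How many stages does the path have? Where on it does the transition state lie, and how high? At what point does each of the two new bonds reach the midpoint of its change? The discussion below takes these in turn, going from the reactant end to the product end, and claims only what the calculation itself delivers.

Two conventions come in here. On energies, what follows is electronic energy at B3LYP-D3(BJ)/def2-SVP in the gas phase wherever nothing else is named, with each barrier counted from the complex of the two partners. On the electronic descriptors, the charges are IAO charges and the bond orders are of Wiberg's kind, in the IAO basis.

As to the form of the profile, the path has a single stage. The place to begin is the reactant end, where the thing to look at is the separation of the two nitrogen termini from their carbon partners. In the calculation, 2% into the stretch of the path in which the bonds change, the electronic energy at B3LYP-D3(BJ)/def2-SVP in the gas phase stands at 12.0 kcal/mol above the complex of the two partners; N6-C1 is 2.51 Å long (bond order 0.06), N2-C4 is 2.63 Å long (0.05).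

Next comes the top of the profile. On its location, the transition state lies at 42% of the stretch of the path in which the bonds change, and judged by how far the bond changes have come, the transition state is early. The computed climb amounts to a 20.5 kcal/mol barrier in electronic energy above the complex of the two partners at B3LYP-D3(BJ)/def2-SVP in the gas phase. A single-point energy on the same geometries yields a 25.6 kcal/mol barrier in electronic energy above the complex of the two partners at ωB97M-V/def2-TZVP//B3LYP-D3(BJ)/def2-SVP in the gas phase.

What of the two new bonds beyond the summit? For the bond at the methylene carbon, N6-C1 reaches half of its change at 57% of the stretch of the path in which the bonds change. For the bond at the carbon with the two methyl groups, N2-C4 reaches half of its change at 53% of that stretch. These two positions are given as computed, and no sequence is read into them.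

It remains to inspect the product side, where the same two distances and their bond orders are again the quantities to look at, along with the energy relative to the starting complex. There, 74% into the stretch of the path in which the bonds change, the electronic energy at B3LYP-D3(BJ)/def2-SVP in the gas phase stands at 9.0 kcal/mol above the complex of the two partners; N6-C1 is 1.87 Å long (bond order 0.70), N2-C4 is 1.78 Å long (0.74).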